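`C=C/[CH:4]=[C:2](c1ccc(Br)cc1)\[CH:6]=[CH:5]/[CH3:1]>>C=C[CH2:4]/[C:2](c1ccc(Br)cc1)=[CH:6]\[CH:5]=[CH2:1]`

`C=C/[CH:4]=[C:2](CC)\[CH:6]=[CH:5]/[CH3:1]>>C=C[CH2:4]/[C:2](CC)=[CH:6]\[CH:5]=[CH2:1]`

One class holds both reactions shown: taken from left to right as drawn, either one is a [1,5]-sigmatropic hydrogen shift.

In the 4-bromophenyl member and the ethyl member alike, a chain of seven carbon atoms links C1, C5, C6, C2 and C4 in that sequence, and a vinyl group on C4 ends it. On the left-hand side, C1 is a methyl carbon that holds H1, double bonds join C5 to C6 and C2 to C4, and the vinyl group supplies a third double bond. On the right-hand side, C1 is a methylene end, C4 is a saturated carbon that holds the former H1 and the vinyl group, and double bonds join C1 to C5 and C6 to C2. In both reactions the right-hand side has the new bond H1-C4, and H1-C1 is lost. C1-C5 rises to a double bond, and C6-C2 rises to a double bond; C5-C6 drops to a single bond, and C2-C4 drops to a single bond. The one changed group stands on C2: an ethyl group in the ethyl member, and a phenyl ring with bromine para to the chain in the 4-bromophenyl member. On each side it sits directly on C2, an atom whose bonds change, next to C4 and C6.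

The four reaction energies are electronic energies, computed at B3LYP-D3(BJ)/def2-SVP; right-hand side less left-hand side, taken between the reactant and the product, each at its lowest located minimum: that is either member's reaction energy; the structures of reactants and products were optimised once, in the gas phase, and both media use them; a difference of 1.0 kcal/mol or less is too close to call; above that, the lower reaction energy is the more negative or less positive one.

The 4-bromophenyl member's reaction energy in the gas phase amounts to 5.7 kcal/mol, the ethyl member's to 4.3 kcal/mol; the difference comes to 1.4 kcal/mol, and the lower value belongs to the ethyl member.

Taken in a conductor-like polarizable continuum model of toluene, the reaction energy is 5.2 kcal/mol in the 4-bromophenyl member's case and 4.1 kcal/mol in the ethyl member's; the difference comes to 1.1 kcal/mol, and the lower value belongs to the ethyl member.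

The difference, the ethyl member's reaction energy less the 4-bromophenyl member's, is what a formal exchange would cost or give: the ethyl member's reaction forwards together with the 4-bromophenyl member's backwards.

Between the gas phase and the conductor-like model of toluene the shifts in reaction energy are -0.5 kcal/mol for the 4-bromophenyl member, -0.2 kcal/mol for the ethyl member; the difference between the two changes by 0.3 kcal/mol, from -1.4 kcal/mol to -1.1 kcal/mol.

In this class, where 146 pairs of 105 reactions are counted, 0.2 kcal/mol is the median size of a difference's change, 0.2 kcal/mol that of a reaction energy's shift; in eight pairs out of ten the change is 0.4 kcal/mol or less; a lower member can be named in the gas phase in 81 pairs: in the conductor-like model of toluene the same member is lower in 71, the other in none, and the call is too close in 10; this pair is part of that count.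

If the pair is a new one of this class, take the difference as it stands in the gas phase and use that value in the conductor-like model of toluene: eight pairs out of ten stay within 0.4 kcal/mol; the ranking is kept in 71 of 81 ranked pairs; single reaction energies are shifted no more than differences in this class: 0.2 kcal/mol against 0.2 kcal/mol in the median; what is measured is the change of medium, not the error of the continuum model.

For this pair the rule is off by 0.3 kcal/mol, a miss within the 0.4 kcal/mol that covers eight pairs in ten; in the gas phase as in the conductor-like model of toluene, the lower reaction energy belongs to the ethyl member.

How often such an estimate holds was counted on some computed cases of the class; for further cases it may hold less often.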